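Which bonds form and break, and between which named atoms, when the two molecules of this reaction meet: `C[S:6]C.Fc1cc(F)cc([C:3](=[O:1])[O:2][OH:7])c1>>C[S:6](C)=[O:7].Fc1cc(F)cc([C:3]([OH:1])=[O:2])c1`?

The step drawn here, read from left to right, is an oxidation of a sulfide or thiophene at sulfur by a peracid.

In the sulfide `C[S:6]C`, S6 bears two methyl groups, and their carbons are its two neighbours. In the peracid `[O:1]=[C:3]([O:2][OH:7])c1cc(F)cc(F)c1`, the reacting atoms form a chain: C3 bears the doubly bonded O1 and the singly bonded O2, O2 is joined to O7, and O7 bears H7. C3 stands directly on a six-membered benzene ring. That ring carries two fluorine atoms, and one unsubstituted ring carbon separates each fluorine-bearing carbon from the ring carbon that bears C3. Neither fluorine atom sits on a reacting atom, and no atom in either molecule bears a formal charge as drawn.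

Two bonds form and two break. S6-O7 forms, and this is the new link between the two molecules. O7-O2 breaks, which removes the oxygen-oxygen link of the peracid. O7-H7 breaks as well, and H7-O1 forms, placing H7 on the oxygen that was doubly bonded to C3. O7 parts from both of its neighbours in the peracid, O2 and H7, and S6 is its one neighbour in the product. At C3, two further bonds change their drawn order: C3-O1 drops to a single bond and O2-C3 rises to a double bond.

What is new in the products is a sulfur-oxygen double bond at S6, which now bears two methyl groups and O7 in the sulfoxide `C[S:6](C)=[O:7]`, and a carboxylic acid group at C3 in `[O:2]=[C:3]([OH:1])c1cc(F)cc(F)c1`, with O2 doubly bonded and O1 bearing the former H7. The methyl groups, the ring and both fluorine atoms keep their bonds as drawn.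

In this class two molecules meet at the saddle point; level, geometries and harmonic frequencies: B3LYP-D3(BJ)/def2-SVP; ideal gases, 298.15 K, 1 atm each; barriers count from the separated molecules. Added here are the changes in zero-point energy and thermal enthalpy and the entropy term, which is minus the temperature times the change in entropy. In electronic energy 2.1 kcal/mol, in free energy 12.1 kcal/mol: this reaction's correction comes to +10.0 kcal/mol. By itself the entropy term is +10.1 kcal/mol: two molecules that moved freely are one unit at the saddle point, and that motion is now vibration. 69 reactions counted for the class: a median correction of +10.5 kcal/mol, four in five between +9.8 kcal/mol and +11.9 kcal/mol; here it lies inside that range. For a further reaction of the class: its electronic barrier plus 10.5 kcal/mol, margin 1.4 kcal/mol: enough in at least four of five counted reactions. For this reaction the sum is 12.6 kcal/mol, the computed barrier 12.1 kcal/mol: a gap of 0.5 kcal/mol, inside the margin.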